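Start with the drawing, left side and right side: `CC(=O)c1cccc([C:4]#[N+:8][S-:1])c1.Cl[C:6]#[CH:3]>>CC(=O)c1cccc(-[c:4]2[n:8][s:1][c:6](Cl)[cH:3]2)c1`. The step drawn here, read from left to right, is a 1,3-dipolar cycloaddition of a nitrile sulfide to an alkyne.

The carbon end of the dipole, C4, carries a benzene ring directly, and that ring has an acetyl group meta to C4. The acetyl group stands away from the reacting chain, with ring atoms between it and C4. Along the chain, C4-N8 is drawn as a triple bond, N8 carries a formal positive charge, and S1 at the far end carries a formal negative charge. The alkyne partner has two carbons, with the triple bond C3-C6 between them: C6 bears the chlorine and C3 bears a hydrogen.

The product side is one neutral molecule built round a five-membered ring of three carbons, one nitrogen and one sulfur. Two bonds are new there. C4-C3 forms between the dipole's carbon and the hydrogen-bearing alkyne carbon. S1-C6 forms between the sulfur and the chlorine-bearing carbon, which places the chlorine on the ring carbon next to sulfur. No bond breaks outright in the drawing, and every atom of both reactants stands in the product. C4-N8 and C3-C6 are triple bonds on the left and ring bonds on the right. The formal charges on N8 and S1 are absent from the product as drawn.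

Each reaction energy is the difference between the separate, relaxed molecules of the two sides: what the product side has, less what the reactant side has; in this class two molecules become one; energies, geometries and harmonic frequencies alike come from B3LYP-D3(BJ)/def2-SVP, gas phase; free energies are for ideal gases at 298.15 K, each species at 1 atm. For this step the calculation gives a reaction energy of -85.4 kcal/mol in electronic energy and of -69.1 kcal/mol in free energy: its correction is +16.3 kcal/mol. The entropy term alone comes to +13.6 kcal/mol: the product is one molecule where two moved and turned freely, and that motion is now vibration; the rest of the correction, +2.7 kcal/mol, is zero-point energy and thermal enthalpy. For the 22,021 computed steps of whatever class in which two molecules become one, the largest with 28 non-hydrogen atoms, +18.1 kcal/mol is the median correction, and from +16.1 kcal/mol to +19.7 kcal/mol lie four in five; for a similar step of a class not counted here: add 18.1 kcal/mol to its electronic reaction energy; margin 2.0 kcal/mol. That margin comes from the classes counted, most of them cycloadditions, and does not hold for every class: many steps that join two molecules add only about 15 kcal/mol. +17.4 kcal/mol is the median correction of 396 counted steps of this one class; four in five of them lie from +15.9 kcal/mol to +19.4 kcal/mol; this step lies inside that range. The reaction energy in free energy of a further step of this class is estimated by its electronic reaction energy plus 17.4 kcal/mol, the margin being 2.0 kcal/mol (how far that range reaches from its median); a margin here is on the correction alone, not on the reaction energy's own accuracy. On this step, by the count of molecules alone, -85.4 kcal/mol plus 18.1 kcal/mol gives -67.3 kcal/mol, 1.8 kcal/mol from the computed -69.1 kcal/mol: inside the count's margin of 2.0 kcal/mol. By the class's median, -85.4 kcal/mol plus 17.4 kcal/mol, the estimate for this step is -68.0 kcal/mol: a gap of 1.1 kcal/mol to the computed -69.1 kcal/mol, inside the class's margin of 2.0 kcal/mol; of the two the class's rule lands nearer.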